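`[Pd+:3](<-[P:2](C(C)(C)C)(C)C(C)(C)C)(<-[OH:4][B-:5](O)(O)[c:6]1ccc(F)cc1)[c:1]1ncn(c1-c1c(F)c(F)ccc1F)-c1ccc(OC(F)(F)F)cc1`

Next to the metal sit an imidazole ring, held at C1, and the hydroxyl O4 of a borate. That imidazole carries a fluorinated phenyl ring on the carbon beside C1, and its nitrogen carries a phenyl ring bearing a trifluoromethoxy group. On the borate, B5 holds hydroxyl groups and a fluorophenyl ring attached at C6. The step reads `[Pd+:3](<-[P:2](C(C)(C)C)(C)C(C)(C)C)(<-[OH:4][B-:5](O)(O)[c:6]1ccc(F)cc1)[c:1]1ncn(c1-c1c(F)c(F)ccc1F)-c1ccc(OC(F)(F)F)cc1>>[Pd:3](<-[P:2](C)(C(C)(C)C)C(C)(C)C)(<-[OH:4][B:5](O)O)([c:1]1c(-c2c(F)ccc(F)c2F)n(cn1)-c1ccc(OC(F)(F)F)cc1)[c:6]1ccc(F)cc1`. In kind, the step is a transmetalation from boron to palladium. Pd3 carries di-tert-butylmethylphosphine through P2. At the start C6 is bound to B5 and already reaches the fourth site on Pd3. C6 leaves B5 for Pd3. Both geometries and energies come from a neural network potential, OrbMol v2.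

The forecaster read the start as a cationic palladium paired with an anionic borate, a contact ion pair held through O4, and took charge separation as a strong driving force. Moving the fluoroaryl group to palladium, in that view, neutralised both centres and turned the crowded boron into a neutral boric acid. The para fluorine seemed only a mild drag on C6, while the electron-poor imidazolyl group and the cationic charge kept palladium electrophilic. With C6 already occupying the site opposite P2, little reorganisation seemed necessary, and the forecaster pictured a saddle built on a ring through Pd3, O4, B5 and C6, its cost coming mostly from ring strain and from tilting the aryl plane. O4 stayed in the product only as a weak donor opposite the strongly donating C1, which limited the gain, yet the new bond from Pd3 to C6 and the neutralisation still promised a clearly downhill step. That downhill character pointed to a somewhat early saddle, with C6-B5 only partly stretched and Pd3-C6 still longer than in the product.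

Barriers count from the first minimum, in gas-phase electronic energy. On that footing, the calculation yields an 11.5 kcal/mol barrier. The path started from one initial conformer. The forecast of 9.0 kcal/mol for the barrier ended up 2.5 kcal/mol too low. The end lies 2.4 kcal/mol below the start. The guess for end minus start, -17.0 kcal/mol, proved 14.6 kcal/mol too low. Together those energies leave the step with a return barrier of 13.9 kcal/mol. The potential aims to copy ωB97M-V in def2-TZVPD.

Now for the geometry, starting with the arrangement on the metal. Around Pd3, C6 faces P2 and O4 faces C1 at the saddle point. Pd3-C6 comes to 2.16 Å in the transition state, against 2.39 Å in the form it leaves and 2.03 Å in the form it reaches. The guess for the forming bond at the transition state, 2.25 Å, lay 0.09 Å too long. On the boron side, the bond to follow is C6-B5. In the form it leaves C6-B5 is 1.65 Å, at the transition state 1.98 Å. The guess for the breaking bond at the transition state, 1.85 Å, proved 0.13 Å too short. The remaining atoms move along with these bonds. At the saddle point the sum of the three oxygen-boron-oxygen angles at B5 comes to 341°; it is 328° in the form it leaves and 360° in the form it reaches. At the transition state B5-O4 stands at 1.47 Å; it is 1.55 Å in the form it leaves and 1.40 Å in the form it reaches. Back on the metal, the phosphine and the oxygen tell their own part of the story. In the form it leaves the angle C6-Pd3-O4 is 68°, at the transition state 79°, in the form it reaches 85°. Pd3-P2 goes from 2.27 Å through 2.33 Å in the transition state to 2.40 Å. The angle P2-Pd3-C6 goes from 168° in the transition structure to 173° in the form it reaches. The other steps of the cycle were not calculated.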